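`[H]/N=[C:8](/[CH:5]=[CH:2]\C)[NH:1]O`

A: On seeing the structures, the forecaster thought of a four-centre shift. It pictured N1 bridging two carbons while the double bonds would slide by one position.

B: Let me read the drawing for myself. The reactant is `[H]/N=[C:8](/[CH:5]=[CH:2]\C)[NH:1]O` and the product is `C[CH:2]([CH:5]=[C:8]=N)[NH:1]O`. N1-C8 breaks and N1-C2 forms. C5-C2 drops to a single bond, and C8-C5 rises to a double bond. The reacting atoms N1, C8, C5 and C2 make a ring of four. What did the forecaster make of that ring?

A: The forecaster reasoned that a roughly square arrangement would give the migrating nitrogen poor overlap with both carbons. It expected that geometry to be costly in itself.

B: And the two sides against each other?

A: The forecaster argued that the reactant would be stabilised by conjugation of its nitrogen-bearing carbon with the alkene. It reasoned that this stabilisation would be gone in the product, so the product should lie above the reactant. The forecaster concluded that the transition state would therefore be late. It expected the new bond to be fairly developed, and it expected the old bond to be substantially stretched. The methyl group on the receiving carbon was thought to help only slightly.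

B: Then to the calculation, geometry before energy. What does the four-membered ring look like at the saddle point?

A: The calculation gives 1.84 Å for N1-C2 and 1.56 Å for N1-C8 at the transition state.

B: Lengths alone say nothing on shares of change. What do the bond orders add, and what is meant by them?

A: A word on terms: by bond order is meant the Wiberg bond order in the IAO basis, by charge the IAO charge, at B3LYP-D3(BJ)/def2-SVP on the data set's geometries. The calculation finds N1-C2 with a bond order of 0.58 at the transition state and N1-C8 with a bond order of 0.82. On how far each has come: N1-C2 stands at 58% of its change in bond order, and N1-C8 stands at 26% of its change in bond order.

B: And the two carbon-carbon bonds of the ring?

A: The calculation shows C5-C2 with a bond order of 1.24 and C8-C5 with a bond order of 1.29. For the two bonds to nitrogen as a pair: on average the two forming and breaking bonds stand at 42% of their change in bond order.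

B: Now the energies. On what footing do they stand?

A: The convention is this: unless something else is named, an energy here is an electronic energy at B3LYP-D3/TZVP in the gas phase, and a barrier is counted from the reactant as the data set optimised it on its own. The energies are the RGD1 data set's own, at B3LYP-D3/TZVP; the set assigned the saddle point to this reaction with a trained classifier and reports no path followed from it at a DFT level; bond orders and charges are ours, at B3LYP-D3(BJ)/def2-SVP on the data set's geometries.

B: How high is the climb?

A: The calculation gives a barrier of 59.5 kcal/mol in electronic energy at B3LYP-D3/TZVP in the gas phase (above the reactant as the data set optimised it on its own).

B: And where does the product stand?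

A: The calculation gives a reaction energy of 17.0 kcal/mol in electronic energy at B3LYP-D3/TZVP in the gas phase (between the molecules of the two sides, each as the data set optimised it on its own). For the way back it gives a 42.5 kcal/mol reverse barrier in electronic energy at B3LYP-D3/TZVP in the gas phase (above the product as the data set optimised it on its own).

B: Then take the guesses one at a time. The barrier?

A: On the height: the blind forecast of 50.0 kcal/mol for the barrier in electronic energy at B3LYP-D3/TZVP in the gas phase (above the reactant as the data set optimised it on its own) came out 9.5 kcal/mol too low.

B: The bond that forms?

A: On that distance: the blind forecast of 2.05 Å for N1-C2 at the transition state came out 0.21 Å too long.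

B: The bond that breaks?

A: On that distance: the forecast of 2.10 Å for N1-C8 came out 0.54 Å too long.

B: And the look of the saddle point as a whole?

A: On its position: the blind forecast that the transition state would be late does not hold: the transition state is central.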